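Both reactions join a one-substituted butadiene to the same chlorinated quinone, drawn for the methyl member as `C/[CH:4]=[CH:2]/[CH:3]=[CH2:7].O=C1C=CC(=O)[CH:5]=[C:9]1Cl>>C[C@H:4]1[CH:2]=[CH:3][CH2:7][C@@H:5]2C(=O)C=CC(=O)[C@:9]12Cl`. The dienophile `O=C1C=CC(=O)[C:9](Cl)=[CH:5]1` reacts at its C5-C9 double bond, with chlorine on C9 and hydrogen on C5, and each of these two carbons is bonded to a ring carbonyl carbon. The diene `[CH2:7]=[CH:3]/[CH:2]=[CH:4]/C` carries a methyl group on C4, and the diene `[CH2:7]=[CH:3]/[CH:2]=[CH:4]/OC` carries a methoxy group on the same carbon. The other diene terminus, C7, is an unsubstituted methylene end. Two bonds form, C7-C5 and C4-C9, and in the product C3-C2 rises to a double bond while C7-C3, C2-C4 and C5-C9 each drop to a single bond. The varied group thus sits directly on an atom that gains a bond, and that bond reaches the chlorine-bearing carbon.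

From these structures the forecaster reasoned that a methoxy group on a diene terminus would donate strongly. It reasoned that this donation would raise the energy of the diene's filled orbital and narrow the orbital gap to the quinone. It thought a methyl group would donate only weakly. A narrower gap should bring the barrier down. The forecaster concluded that the methoxy member would have the lower barrier and that the gap between the two members would be clear.

Barriers are counted from the separated molecules; unless something else is named they are given in electronic energy, in the gas phase, at ωB97M-V/def2-TZVP//B3LYP-D3(BJ)/def2-SVP. The members are compared by their exo transition states, and the endo ones are left out. On the ordering of the two members, the blind forecast that the methoxy member would have the lower barrier holds: the barrier in electronic energy above the separated molecules at ωB97M-V/def2-TZVP//B3LYP-D3(BJ)/def2-SVP in the gas phase for the methoxy member, 13.7 kcal/mol, is lower than that for the methyl member, 15.1 kcal/mol. The blind forecast of 3.5 kcal/mol for the gap by which the methoxy member would lie below the other, both barriers taken in electronic energy above the separated molecules at ωB97M-V/def2-TZVP//B3LYP-D3(BJ)/def2-SVP in the gas phase, came out 2.1 kcal/mol too large. In the calculation, the barrier in electronic energy above the separated molecules at ωB97M-V/def2-TZVP//B3LYP-D3(BJ)/def2-SVP in the gas phase of the methoxy member lies 1.4 kcal/mol below that of the methyl member.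

The transition states come next. The bond orders are of Wiberg's kind, in the IAO basis, at B3LYP-D3(BJ)/def2-SVP. How long is C4-C9, the bond that closes at the carbon carrying the varied group, and how long is C7-C5 at the other end of the diene? C4-C9 at the transition state of the methyl member, 2.68 Å, is longer than C7-C5, 1.98 Å, and C7-C5 is further along than C4-C9 at the transition state of the methyl member. C7-C5 at the transition state of the methoxy member, 1.98 Å, is shorter than C4-C9, 2.69 Å, and at the transition state of the methoxy member, C7-C5 is further along than C4-C9. Set side by side, the two members are about the same in the C7-C5 distance, the C4-C9 distance, the share of its change in bond order that C7-C5 has made and the share of its change in bond order that C4-C9 has made, all at the transition state. As for the position on the path, the transition state is early in both members.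

The step ends at the products `C[C@H]1C=CC[C@@H]2C(=O)C=CC(=O)[C@@]21Cl` and `CO[C@@H]1C=CC[C@H]2C(=O)C=CC(=O)[C@@]12Cl`. The reaction energy in electronic energy between the separate, relaxed molecules of the two sides at ωB97M-V/def2-TZVP//B3LYP-D3(BJ)/def2-SVP in the gas phase for the methyl member, -43.0 kcal/mol, is lower than that for the methoxy member, -38.5 kcal/mol. For comparison, the barrier in electronic energy above the separated molecules at B3LYP-D3(BJ)/def2-SVP in the gas phase for the methyl member, 7.0 kcal/mol, is higher than that for the methoxy member, 5.8 kcal/mol.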